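A: Start from the drawing, `CC[C:4](C1CC1)=[O+:2][BH-:7](C)C>>CC[C@@H:4](C1CC1)[O:2][B:7](C)C`. C4 carries an ethyl group and a cyclopropyl group and is doubly bonded to O2, which bears a formal positive charge. B7 is bonded to O2, two methyl groups and H7, and bears a formal negative charge.

B: On the right side the former H7 is bonded to C4. H7-C4 forms, B7-H7 breaks and C4-O2 drops to a single bond.

A: As drawn, from left to right, this step is a hydride shift from boron to carbon in the Lewis adduct of a borane and a carbonyl compound.

B: How high is the barrier of this step? And how far does that number move with the kind of energy, with the level and with the medium?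

A: Energies are given in electronic energy at ωB97M-V/def2-TZVP//B3LYP-D3(BJ)/def2-SVP in the gas phase, unless something else is named, and a barrier is counted from the reactant at its lowest located minimum. The bare electronic energy comes first. The step has a barrier in electronic energy above the reactant at its lowest located minimum at ωB97M-V/def2-TZVP//B3LYP-D3(BJ)/def2-SVP in the gas phase that comes to 13.3 kcal/mol.

B: And with zero-point energy?

A: Next comes a barrier in electronic energy with zero-point energy above the reactant at its lowest located minimum at ωB97M-V/def2-TZVP//B3LYP-D3(BJ)/def2-SVP in the gas phase that comes to 12.6 kcal/mol. Enthalpy brings a barrier in enthalpy above the reactant at its lowest located minimum at ωB97M-V/def2-TZVP//B3LYP-D3(BJ)/def2-SVP in the gas phase that comes to 12.1 kcal/mol.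

B: Now free energy, please.

A: The harmonic treatment gives a barrier in free energy (harmonic, 1 atm) above the reactant at its lowest located minimum at ωB97M-V/def2-TZVP//B3LYP-D3(BJ)/def2-SVP in the gas phase that comes to 13.9 kcal/mol.

B: And the low modes?

A: Their treatment after Grimme gives a barrier in free energy (low modes after Grimme, 1 atm) above the reactant at its lowest located minimum at ωB97M-V/def2-TZVP//B3LYP-D3(BJ)/def2-SVP in the gas phase that comes to 13.2 kcal/mol.

B: What does the standard state change?

A: A standard state is the reference that a free energy is quoted for: a unit molar concentration for a dissolved species, a unit pressure for a gas. With the harmonic treatment the step has a barrier in free energy (harmonic, 1 M) above the reactant at its lowest located minimum at ωB97M-V/def2-TZVP//B3LYP-D3(BJ)/def2-SVP in the gas phase that comes to 13.9 kcal/mol. With the low modes treated it has a barrier in free energy (low modes after Grimme, 1 M) above the reactant at its lowest located minimum at ωB97M-V/def2-TZVP//B3LYP-D3(BJ)/def2-SVP in the gas phase that comes to 13.2 kcal/mol.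

B: Same geometries, other levels: what comes out?

A: The barrier in electronic energy above the reactant at its lowest located minimum in the gas phase, always with the saddle point and the minima on both sides as optimised at B3LYP-D3(BJ)/def2-SVP, comes to 14.4 kcal/mol at B3LYP-D3(BJ)/def2-SVP, 14.6 kcal/mol at B3LYP-D3(BJ)/6-31G(d), 14.0 kcal/mol at ωB97X-D/def2-TZVP and 13.3 kcal/mol at ωB97M-V/def2-TZVP.

B: And each shift against the level of the geometry itself?

A: Going from B3LYP-D3(BJ)/def2-SVP to B3LYP-D3(BJ)/6-31G(d)//B3LYP-D3(BJ)/def2-SVP, in electronic energy in the gas phase, moves the barrier, counted from the reactant at its lowest located minimum, by 0.1 kcal/mol, which counts as about the same. Beside that, going from B3LYP-D3(BJ)/def2-SVP to ωB97X-D/def2-TZVP//B3LYP-D3(BJ)/def2-SVP, in electronic energy in the gas phase, moves the barrier, counted from the reactant at its lowest located minimum, by 0.4 kcal/mol, which counts as about the same.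

B: What happens in a continuum medium?

A: Going from the gas phase to a conductor-like polarizable continuum model of acetonitrile at B3LYP-D3(BJ)/def2-SVP, in electronic energy, raises the barrier, counted from the reactant at its lowest located minimum, by 1.8 kcal/mol.

B: And the other continuum model?

A: Going from the gas phase to the SMD (solvation model based on density) continuum model of acetonitrile at B3LYP-D3(BJ)/def2-SVP, in electronic energy, raises the barrier, counted from the reactant at its lowest located minimum, by 2.6 kcal/mol.

B: Now the second solvent.

A: Going from the gas phase to a conductor-like polarizable continuum model of toluene at B3LYP-D3(BJ)/def2-SVP, in electronic energy, moves the barrier, counted from the reactant at its lowest located minimum, by 1.0 kcal/mol, which counts as about the same. Beside that, going from the gas phase to the SMD (solvation model based on density) continuum model of toluene at B3LYP-D3(BJ)/def2-SVP, in electronic energy, raises the barrier, counted from the reactant at its lowest located minimum, by 1.4 kcal/mol.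

B: Where does the step lead?

A: The step shows a reaction energy in electronic energy between the minima at the two ends of the path at B3LYP-D3(BJ)/def2-SVP in the gas phase that comes to -36.4 kcal/mol. It shows a reaction energy in electronic energy between the minima at the two ends of the path at ωB97M-V/def2-TZVP//B3LYP-D3(BJ)/def2-SVP in the gas phase that comes to -36.9 kcal/mol.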